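In `Brc1ccc([C:3]2(c3ccc(Br)cc3)[N:7]=[N:6][CH2:1][S:2]2)cc1`, two para-bromophenyl groups sit on C3, which is also bonded to N7 and S2, while C1, between N6 and S2, is a methylene carbon with two hydrogens. The nitrogen atoms N6 and N7 carry no hydrogen and no substituent. The step, with its labelled atoms, is `Brc1ccc([C:3]2(c3ccc(Br)cc3)[N:7]=[N:6][CH2:1][S:2]2)cc1>>Brc1ccc([C-:3](c2ccc(Br)cc2)[S+:2]=[CH2:1])cc1.[N:7]#[N:6]`. As drawn, from left to right, this step is a loss of dinitrogen from a 2,5-dihydro-1,3,4-thiadiazole to a reactive thiocarbonyl ylide, which goes on to a thiirane in the Barton-Kellogg olefination.

The ring of the reactant holds five atoms: two carbons, two nitrogens and one sulfur. Within it, N6 and N7 are joined by a double bond, and S2 links C1 to C3 through two single bonds. The product side has two molecules, `Brc1ccc([C-:3](c2ccc(Br)cc2)[S+:2]=[CH2:1])cc1` and `[N:7]#[N:6]`. Two bonds break, C1-N6 and N7-C3, and these are the two bonds that tie the nitrogen pair into the ring. The nitrogen atoms leave as one diatomic molecule, in which N6-N7 rises to a triple bond. In the other product, C1-S2 rises to a double bond, and C1 stands as a terminal methylene group on S2. That molecule is an open chain of C1, S2 and C3, with a formal positive charge on S2 and a formal negative charge on C3. The two formal charges cancel, and the molecule is neutral overall. C3 is bonded to three atoms: S2 and one ring carbon of each bromophenyl group. No pair of atoms that is unbonded in the reactant is bonded in the products.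

Electronic energies in the gas phase are used throughout; both levels are run on one set of geometries, from B3LYP-D3(BJ)/def2-SVP; a reaction energy is the difference between the separate, relaxed molecules of the two sides. From B3LYP-D3(BJ)/def2-SVP to B3LYP-D3(BJ)/def2-TZVP this step's reaction energy goes from 2.8 kcal/mol to -6.9 kcal/mol: a shift of -9.7 kcal/mol; the two levels give the reaction energy opposite signs. For this class (31 counted steps), shifts run from -10.9 kcal/mol to -8.9 kcal/mol in eight cases of ten, with a median of -9.8 kcal/mol; among those counted, this step lies inside that span. As to a further step of the class, the reaction energy at B3LYP-D3(BJ)/def2-TZVP is estimated as the one at B3LYP-D3(BJ)/def2-SVP less 9.8 kcal/mol, allowing 1.1 kcal/mol (how far that span reaches from its median); what the margin covers is the shift's spread among the counted steps, not the error of either level. Worked on this step, 2.8 kcal/mol less 9.8 kcal/mol makes -7.0 kcal/mol, where B3LYP-D3(BJ)/def2-TZVP gives -6.9 kcal/mol, a gap of 0.1 kcal/mol, inside the margin.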